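I start with the bonds in `Clc1cccc([C:3]([CH2:2][C:7](=[O:8])[O-:1])=[O:5])c1>>[O:8]=[C:7]=[O:1].Clc1cccc([C:3](=[CH2:2])[O-:5])c1`. C7-C2 breaks. That is the one bond drawn as breaking, and no bond forms between atoms that were apart. O1-C7 rises to a double bond. C2-C3 rises to a double bond. C3-O5 drops to a single bond.

The step drawn here, read from left to right, is a loss of carbon dioxide from a beta-keto carboxylate.

Now the neighbours of the reacting atoms. C7 carries O8 and O1, and the negative charge is drawn on O1. C2 is a methylene carbon between C7 and C3. C3 carries O5 and the chlorinated benzene ring. On the product side the negative charge is drawn on O5, and carbon dioxide stands apart.

So I have my questions. How long is C7-C2 at the transition state? How far has that bond gone? What are the other bonds doing there? How high is the climb?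

I take the length now. The path starts with a C7-C2 distance of 1.56 Å at the reactant end of the path, and the saddle point has a C7-C2 distance of 2.50 Å at the transition state.

Next I need the bond orders. Charges are IAO charges and bond orders are Wiberg bond orders in the IAO basis, at B3LYP-D3(BJ)/ma-def2-SVP (with p functions on hydrogen). The saddle point has C7-C2 with a bond order of 0.15 at the transition state, and C7-C2 has covered 84% of the way to its product bond order. What about the departing carbon dioxide? I find O1-C7 with a bond order of 1.84 and O8-C7 with a bond order of 1.84. Around C3, I find C2-C3 with a bond order of 1.47 and C3-O5 with a bond order of 1.40.

Where between reactant and product does this point lie? This is a late transition state. And how does the path run? The path runs in one stage.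

What happens to the charge on the two carbons of the breaking bond? The calculation places -0.37 e on C2 at the reactant end of the path and -0.52 e on C2 at the transition state. For the other carbon it places 0.52 e on C7 at the reactant end of the path and 0.66 e on C7 at the transition state.

Now the height. What follows is electronic energy at M06-2X/def2-TZVP on geometries from B3LYP-D3(BJ)/ma-def2-SVP (with p functions on hydrogen) in a conductor-like polarizable continuum model of water, with each barrier counted from the reactant at its lowest located minimum, wherever nothing else is named; the geometries were optimised in that medium too. The climb comes out as a barrier of 22.5 kcal/mol at M06-2X/def2-TZVP//B3LYP-D3(BJ)/ma-def2-SVP (with p functions on hydrogen) in a conductor-like polarizable continuum model of water, in electronic energy, above the reactant at its lowest located minimum.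

Where does the step end? The calculation gives a 21.6 kcal/mol reaction energy at M06-2X/def2-TZVP//B3LYP-D3(BJ)/ma-def2-SVP (with p functions on hydrogen) in a conductor-like polarizable continuum model of water, in electronic energy, between the separate, relaxed molecules of the two sides.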